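`C[C:10]#[N+:3][N-:5]/[C:7](C)=[C:9](/Cl)[CH3:1]`

You have two bonds to watch here, H1-C1, which breaks, and H1-C10, which forms, and the reaction as drawn carries both: `C[C:10]#[N+:3][N-:5]/[C:7](C)=[C:9](/Cl)[CH3:1]>>C/[CH:10]=[N:3]/[N:5]=[C:7](/C)[C:9](Cl)=[CH2:1]`. The step drawn here, read from left to right, is a [1,6] shift of hydrogen from a methyl group, cis to the dipole on the far carbon of the vinyl group, to the nitrile carbon of an N-vinyl nitrile imine, giving an azine. This shift is one of two rival steps of this nitrile imine, and this calculation does not show it to beat the other, ring closure to a 4H-pyrazole. What do you have on the left? The nitrile imine, a neutral molecule with a formal plus on N3 and a formal minus on N5, and with C10 triply bonded to N3. C10 carries a methyl group of its own, and C7 carries another. C9 bears the chlorine and the methyl carbon C1, the atom that gives up H1. What do you have on the right? The azine, with no formal charges: C10 now holds the former H1 and is doubly bonded to N3, and C1 has become a methylene end. Where do the multiple bonds stand now? C1-C9 rises to a double bond, C7-N5 rises to a double bond, and C9-C7 drops to a single bond. N3-C10, drawn triple on the left, is drawn double on the right. Both reaction energies are taken between the reactant and the product, each at its lowest located minimum, the reactant side's energy being taken off the product side's; the class is one in which one molecule becomes another; the level is B3LYP-D3(BJ)/def2-SVP in the gas phase, for geometries and harmonic frequencies too; 298.15 K, every species an ideal gas at 1 atm; the entropy term means minus the temperature times the entropy of the product side less that of the reactant side, so lost entropy shows as a plus. The correction of this step is +0.9 kcal/mol: its reaction energy is -17.0 kcal/mol in electronic energy and -16.1 kcal/mol in free energy. The entropy term, taken alone, is +1.0 kcal/mol: the number of molecules does not change, so translation stays and most of rotation too; beside the entropy term stands -0.1 kcal/mol of zero-point energy and thermal enthalpy. Across all classes, over 17,607 computed steps in which one molecule becomes another (none larger than 26 non-hydrogen atoms), the median of the corrections is +0.1 kcal/mol and four in five fall between -1.6 kcal/mol and +3.1 kcal/mol; a step of an unknown class can go by the rule by the count of molecules: its electronic reaction energy alone, with a margin of 3.0 kcal/mol. Within the class, over 99 counted steps, the correction has its median at +1.4 kcal/mol; +0.6 kcal/mol to +2.5 kcal/mol holds four of five; this step lies inside that range. For a further step of the class: add 1.4 kcal/mol to its electronic reaction energy to obtain the one in free energy; margin 1.1 kcal/mol, which is that range's greatest distance from the median and holds at least four in five of the counted corrections; neither margin says how accurate a reaction energy is at this level: each measures the spread of the correction; a class whose margin is over half of its median (1.1 kcal/mol on 1.4 kcal/mol) settles the correction's sign in four cases of five and leaves its size between +0.6 kcal/mol and +2.5 kcal/mol: the sign carries over, the amount does not. On this step the rule by the count of molecules adds nothing: -17.0 kcal/mol against -16.1 kcal/mol computed, 0.9 kcal/mol apart, inside the count's margin of 3.0 kcal/mol. The class's rule, worked likewise: -17.0 kcal/mol plus 1.4 kcal/mol gives -15.6 kcal/mol, and that lies 0.5 kcal/mol from the computed -16.1 kcal/mol, inside the class's margin of 1.1 kcal/mol; on this step the class's rule is the closer of the two.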